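Which bonds have to be made and broken in `[N-:1]=[N+:6]=[O:4].c1ccc(CC[C:9]#[CH:7])cc1>>c1ccc(CC[c:9]2[n:1][n:6][o:4][cH:7]2)cc1`?

The step drawn here, read from left to right, is a 1,3-dipolar cycloaddition of nitrous oxide to an alkyne.

Two bonds form, O4-C7 and N1-C9, and none breaks.

What does each molecule bring to those bonds? Nitrous oxide is a chain of three atoms, N1, N6 and O4. N1 at one end carries the negative formal charge, N6 in the middle carries the positive one, and O4 stands at the other end. N6 is drawn with a double bond to each neighbour.

What sits at the two alkyne carbons? The alkyne is terminal, with C7-C9 drawn as a triple bond. C7 carries the hydrogen. C9 carries a chain of two methylene groups that ends in a phenyl ring.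

What is new in the product? A five-membered ring closes through O4, N6, N1, C9 and C7. In that ring, C7 bears O4 and the hydrogen, C9 bears N1 and the chain, and the formal charges on N1 and N6 are gone.

Gas phase, electronic energies, barriers from the separated molecules; the geometries come from B3LYP-D3(BJ)/def2-SVP.

-3.3 kcal/mol: by so much this step's barrier moves from M06-2X/def2-TZVP, 31.8 kcal/mol, to ωB97M-V/def2-TZVP, 28.5 kcal/mol.

Eight of ten of the 119 steps of its class computed alike show a move between -3.5 kcal/mol and -3.0 kcal/mol, with a median of -3.2 kcal/mol: this step lies inside that span.

For a next step computed alike expect the barrier at ωB97M-V/def2-TZVP within 0.3 kcal/mol of its barrier at M06-2X/def2-TZVP plus the class's median: it held in eight of ten or more of these steps.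

With nothing added this step's barriers at M06-2X/def2-TZVP and at ωB97M-V/def2-TZVP lie 3.3 kcal/mol apart; the median puts the sum at 28.6 kcal/mol, a distance of 0.1 kcal/mol: within the allowance.

This step is one of the 119 steps counted.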